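Which bonds does the step `CCC(=O)[C:9](=[CH2:1])[CH2:7][N+:5](C)(C)[O-:3]>>CCC(=O)[C:9]([CH2:1][O:3][N:5](C)C)=[CH2:7]` make and break, and what does the calculation give for it? C1-O3 is the bond to be made, and C7-N5 is the bond to be broken. As drawn, from left to right, this step is a [2,3]-Meisenheimer rearrangement of an allylic amine oxide. On the left stands one molecule, an amine oxide. Its nitrogen N5 carries a positive formal charge and two methyl groups, and it is bonded to C7 and to O3, which carries a negative formal charge. C7 is a methylene carbon, singly bonded to C9 and to N5. C1 is a terminal methylene carbon, doubly bonded to C9. The ethyl ketone group stands on C9, the central carbon of the three-carbon unit C1, C9, C7. On the right stands one molecule as well, a hydroxylamine ether built from the same atoms. C1 is now a methylene carbon that bears O3 through the new bond, and C7 is the terminal methylene carbon. C9-C7 rises to a double bond, and C1-C9 drops to a single bond. O3 links C1 to N5, now a neutral dimethylamino nitrogen, and both formal charges are gone. A single level serves throughout, B3LYP-D3(BJ)/def2-SVP in the gas phase, for geometries and harmonic frequencies too; the class is one in which one molecule becomes another; each reaction energy is the difference between the reactant and the product, each at its lowest located minimum: what the product side has, less what the reactant side has; free energies are for ideal gases at 298.15 K, each species at 1 atm; the entropy term of a correction is minus that temperature times the change of entropy, so a loss of entropy gives it a plus sign. This step has an electronic reaction energy of -13.8 kcal/mol; in free energy it stands at -16.3 kcal/mol: a correction of -2.5 kcal/mol. Of this correction -0.3 kcal/mol is zero-point energy and thermal enthalpy and -2.2 kcal/mol the entropy term. Leaving the class aside and counting all 17,607 computed steps in which one molecule becomes another, none larger than 26 non-hydrogen atoms, the correction has a median of +0.1 kcal/mol, and four in five lie between -1.6 kcal/mol and +3.1 kcal/mol; so the rule by the count of molecules reads, for a step of no known class: its electronic reaction energy unchanged, with 3.0 kcal/mol as the margin. -1.8 kcal/mol is the median correction of 91 counted steps of this one class; four in five of them lie from -2.5 kcal/mol to -1.0 kcal/mol; this step's own correction lies at the lower end of that range. The class's own rule puts the reaction energy in free energy of a further step of the class at its electronic reaction energy less 1.8 kcal/mol, margin 0.8 kcal/mol, that range's farthest reach from its median, which covers at least four in five of the counted steps; what the margin covers is the correction's spread, not the error of a reaction energy. This step by the count of molecules: -13.8 kcal/mol unchanged, against -16.3 kcal/mol from the calculation, a gap of 2.5 kcal/mol, inside the count's margin of 3.0 kcal/mol. With the class known, -13.8 kcal/mol less 1.8 kcal/mol comes to -15.6 kcal/mol, which leaves 0.7 kcal/mol to the computed -16.3 kcal/mol, inside the class's margin of 0.8 kcal/mol; here the class's rule comes nearer.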